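On seeing `Clc1ccc([CH:6]=[N+:7]=[N-:1])cc1.C/[CH:2]=[CH:4]\C=O>>C[C@@H:2]1[N:1]=[N:7][C@@H:6](c2ccc(Cl)cc2)[C@@H:4]1C=O`, the forecaster reasoned that the aryl ring would raise the electron density on C6, so C6 should be the nucleophilic end of the diazo compound and should lead the bond formation.

The step drawn here, read from left to right, is a 1,3-dipolar cycloaddition of a diazo compound to an alkene. Partner A is `[N-:1]=[N+:7]=[CH:6]c1ccc(Cl)cc1`, which bears N1, C6 and N7, and partner B is `C/[CH:2]=[CH:4]\C=O`, which bears C2 and C4. Partner A carries the chlorophenyl ring on C6 and ends in N1. Partner B carries a methyl group on C2 and an aldehyde on C4, the two drawn cis across C4-C2. Two bonds must form, C6-C4 and N1-C2, and a ring of five atoms closes. In the drawn product C6-N7 drops to a single bond, C4-C2 drops to a single bond, and N1 and N7 are joined by a double bond.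

N1 was thought to be the poorer nucleophile, and N1 should follow. The forecaster concluded that C6-C4 should be the shorter of the two forming bonds at the transition state and that N1-C2 should be the longer one. The forecaster judged the pairing poor, since C2 should be the more electrophilic carbon and C6 would bond to C4 in its place. The methyl group on C2 should also resist the approach of N1, and both effects should push the barrier up. The forecaster assumed that the step would give off energy and that the forming bonds would stay long at the transition state. Little distortion of either partner was expected, so the transition state should be early.

Now to the calculation. The path has a single stage. The carbonyl group on C4 is s-trans at the transition state. The optimised saddle point has a C6-C4 distance of 2.27 Å at the transition state. The forecast of 2.22 Å for C6-C4 was 0.05 Å too short, which counts as a hit. On the nitrogen side of the ring, the same structure has an N1-C2 distance of 2.09 Å. The forecast of 2.60 Å for N1-C2 was 0.51 Å too long. The closed ring carries a C6-C4 distance of 1.55 Å at the product end of the path and an N1-C2 distance of 1.49 Å.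

How far has the bonding come? For this question, the charges are IAO charges and the bond orders are of Wiberg's kind, in the IAO basis, at B3LYP-D3(BJ)/def2-SVP. The two new bonds show a bond order of 0.30 for C6-C4 at the transition state and a bond order of 0.40 for N1-C2. Among the bonds already there, the saddle point has a bond order of 1.26 for C6-N7, a bond order of 1.43 for C4-C2 and a bond order of 2.21 for N1-N7. C6-C4 has made 32% of its change in bond order, and N1-C2 has made 41% of its change in bond order. The blind forecast that C6-C4 would lead and be the shorter forming bond does not hold. The two forming bonds have made 37% of their change in bond order on average, and the calculation puts a synchronicity of 0.88 at the transition state on the pair. The blind forecast that the transition state would be early holds: the transition state is early.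

On the charge between the two molecules, partner A has given up 0.12 e of charge at the transition state, and partner B has taken up 0.12 e of charge at the transition state. Turning to the frontier orbitals, the gap from the HOMO of partner A to the LUMO of partner B at B3LYP-D3(BJ)/def2-SVP, 3.9 eV, is smaller than the gap from the HOMO of partner B to the LUMO of partner A at B3LYP-D3(BJ)/def2-SVP, 5.0 eV.

Now the energy. What follows is electronic energy at M06-2X/def2-TZVP on geometries from B3LYP-D3(BJ)/def2-SVP in the gas phase, with each barrier counted from the separated molecules, wherever nothing else is named. Closing the ring gives a reaction energy of -30.8 kcal/mol at M06-2X/def2-TZVP//B3LYP-D3(BJ)/def2-SVP in the gas phase, in electronic energy, between the separate, relaxed molecules of the two sides. The cost of reaching the saddle point can be split between the two molecules and their contact: the 22.4 kcal/mol of electronic energy to distort partner A, the 8.3 kcal/mol of electronic energy to distort partner B and the electronic interaction energy of -20.7 kcal/mol between them add up to the barrier of 10.0 kcal/mol in electronic energy above the separated molecules at B3LYP-D3(BJ)/def2-SVP in the gas phase.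

How high is the climb? One set of structures, the saddle point and the minima on both sides as optimised at B3LYP-D3(BJ)/def2-SVP, gives a barrier in electronic energy above the separated molecules in the gas phase of 10.0 kcal/mol at B3LYP-D3(BJ)/def2-SVP, 11.0 kcal/mol at M06-2X/6-31G(d), 12.6 kcal/mol at ωB97M-V/def2-TZVP, 14.9 kcal/mol at ωB97X-D/def2-TZVP and 14.3 kcal/mol at M06-2X/def2-TZVP. The blind forecast of 17.0 kcal/mol for the barrier in electronic energy above the separated molecules at M06-2X/def2-TZVP//B3LYP-D3(BJ)/def2-SVP in the gas phase was 2.7 kcal/mol too high.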